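`CC[C:9](C)=[C:7]=O.CCC[CH:2]=[O:8]>>CCC[C@@H:2]1[C@:9](C)(CC)[C:7](=O)[O:8]1`

`CC[C:9](C)=[C:7]=O.Fc1cc(F)cc([CH:2]=[O:8])c1>>CC[C@@:9]1(C)[C:7](=O)[O:8][C@H:2]1c1cc(F)cc(F)c1`

Taken from left to right as drawn, the one reaction is a [2+2] cycloaddition of a ketene with a carbonyl compound to a beta-lactone and so is the other.

The single change between the two structures: the group on C2, a propyl group in the propyl member and a 3,5-difluorophenyl group in the 3,5-difluorophenyl member. On the left-hand side of each member stands the same ketene, with C9 double-bonded to C7 and carrying a methyl and an ethyl group, and with the ketene oxygen on C7. Beside it stands an aldehyde, with C2 double-bonded to O8 and carrying one hydrogen and the varied group. So two molecules on the left, one on the right. That one molecule is a beta-lactone, built on a four-membered ring. Note for later: going round that ring, the order is C2, C9, C7, O8, then back to C2. Two bonds are new on the right in both members: C9-C2 and C7-O8. C9-C7 drops to a single bond, and C2-O8 drops to a single bond. The varied group stands directly on C2, an atom whose bonds change, on both sides: on the left C2 is the aldehyde carbon, on the right it is the ring carbon bonded to C9 and O8. The two fluorine atoms of the 3,5-difluorophenyl member stand further off: each fluorine-bearing carbon is two bonds from the phenyl carbon attached to C2.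

Structures are not part of the comparison: reactants and products are those optimised at B3LYP-D3(BJ)/def2-SVP for both levels; one definition serves both members: right-hand side less left-hand side, taken between the separate, relaxed molecules of the two sides; the four reaction energies are electronic energies, computed for the gas phase; two reaction energies within 1.0 kcal/mol of each other are too close to call; otherwise the more negative one is named as the lower.

The propyl member's reaction energy at B3LYP-D3(BJ)/def2-SVP amounts to -34.1 kcal/mol, the 3,5-difluorophenyl member's to -32.5 kcal/mol, so that the propyl member lies 1.6 kcal/mol lower.

Taken at ωB97M-V/def2-TZVP, the reaction energy is -35.6 kcal/mol in the propyl member's case and -34.7 kcal/mol in the 3,5-difluorophenyl member's, 0.9 kcal/mol from each other: no lower member is named.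

Subtracting the propyl member's reaction energy from the 3,5-difluorophenyl member's gives the energy of a formal exchange: the 3,5-difluorophenyl member's reaction forwards, the propyl member's backwards.

Putting ωB97M-V/def2-TZVP in place of B3LYP-D3(BJ)/def2-SVP shifts the propyl member's reaction energy by -1.5 kcal/mol and the 3,5-difluorophenyl member's by -2.2 kcal/mol: the difference goes from +1.6 kcal/mol to +0.9 kcal/mol, a change of 0.7 kcal/mol.

In this class, where 461 pairs of 357 reactions are counted, a pair's difference changes by a median of 0.4 kcal/mol, against 0.8 kcal/mol for a reaction energy alone, both as sizes; in eight pairs out of ten the change is 0.9 kcal/mol or less; ranking is possible at B3LYP-D3(BJ)/def2-SVP for 393 pairs: at ωB97M-V/def2-TZVP the ranking comes out the same in 382, opposite in none, too close to call in 11; that count includes this pair.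

On a further pair from this class, estimate the difference at ωB97M-V/def2-TZVP by the one at B3LYP-D3(BJ)/def2-SVP; eight times out of ten the two lie within 0.9 kcal/mol; of the 393 ranked pairs the ranking survives in 382; for a single reaction energy the median shift is 0.8 kcal/mol, two times the difference's 0.4 kcal/mol or more; the 0.9 kcal/mol reflects how the differences scatter, not how accurate either level is.

This pair: a change of 0.7 kcal/mol in the difference, within the 0.9 kcal/mol that covers eight pairs in ten; and a ranking is possible at B3LYP-D3(BJ)/def2-SVP (the propyl member lower) but not at ωB97M-V/def2-TZVP.

How often such an estimate holds was counted on some computed cases of the class; for further cases it may hold less often.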